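`N#C[C@@H:2]1[C:4](=O)[CH:9]=[C:7]1c1ccco1`

The forecaster could see the structures at the two ends of the step, the bonds that change, the level and the medium; it could see no number of the calculation. What the step costs, how long C4-C2 stands at the saddle point and where that point lies on the path were all open questions for it. The step as drawn is `N#C[C@@H:2]1[C:4](=O)[CH:9]=[C:7]1c1ccco1>>N#C/[CH:2]=[C:7](\c1ccco1)[CH:9]=[C:4]=O`. The reactant holds a four-membered carbon ring. C4 bears the carbonyl oxygen and is bonded to C2 and C9, C2 bears the cyano group and one hydrogen and is bonded to C7, C7 bears the furyl group, and C7 and C9 share the ring double bond. In the product, C4-C2 is lost, C7-C2 rises to a double bond, C4-C9 rises to a double bond, and C9-C7 drops to a single bond. C4 is then the central carbon of a ketene, bonded to C9 and to oxygen. As drawn, from left to right, this step is an electrocyclic ring opening of a cyclobutenone to a vinylketene.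

From these structures the forecaster reasoned that the cyano group would stabilise the character developing at C2 as C4-C2 stretched. It thought that the density of the breaking bond would spread into the conjugated nitrile. The furyl group was expected to extend conjugation into the product and to stabilise the increasingly delocalized pi system. The forecaster concluded that both effects should bring the barrier below that of a bare cyclobutenone. The transition state was expected to come once C4-C2 had stretched and before the new pi bonds had formed. The forecaster argued that the step would release energy on forming a ketene, and it concluded that the transition state should lie before the midpoint of the geometric change. The forecaster judged the transition state early.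

The height of the climb needs an energy scale. For the energies that now enter, the level is B3LYP-D3(BJ)/def2-TZVP//B3LYP-D3(BJ)/def2-SVP in the gas phase and the energies are given in electronic energy, unless something else is named; a barrier is counted from the minimum at the reactant end of the path. The path has a single stage. The climb can be followed through several methods on one set of geometries. With the saddle point and the minima on both sides kept as optimised at B3LYP-D3(BJ)/def2-SVP, the barrier in electronic energy above the minimum at the reactant end of the path in the gas phase comes to 16.6 kcal/mol at B3LYP-D3(BJ)/def2-SVP, 17.4 kcal/mol at B3LYP/6-31G(d), 19.7 kcal/mol at PBE0-D3(BJ)/def2-SVP, 22.3 kcal/mol at ωB97X-D/def2-SVP and 15.4 kcal/mol at B3LYP-D3(BJ)/def2-TZVP. The blind forecast of 25.0 kcal/mol for the barrier in electronic energy above the minimum at the reactant end of the path at B3LYP-D3(BJ)/def2-TZVP//B3LYP-D3(BJ)/def2-SVP in the gas phase lies 9.6 kcal/mol over the calculated value.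

What a surrounding medium does to this climb is the next question. Going from the gas phase to a conductor-like polarizable continuum model of acetonitrile at B3LYP-D3(BJ)/def2-SVP, in electronic energy, raises the barrier, counted from the minimum at the reactant end of the path, by 1.1 kcal/mol, and going from the gas phase to a conductor-like polarizable continuum model of toluene at B3LYP-D3(BJ)/def2-SVP, in electronic energy, moves the barrier, counted from the minimum at the reactant end of the path, by 0.6 kcal/mol, which counts as about the same. In the same comparison, going from the gas phase to the SMD (solvation model based on density) continuum model of acetonitrile at B3LYP-D3(BJ)/def2-SVP, in electronic energy, raises the barrier, counted from the minimum at the reactant end of the path, by 1.7 kcal/mol, and going from the gas phase to the SMD (solvation model based on density) continuum model of toluene at B3LYP-D3(BJ)/def2-SVP, in electronic energy, raises the barrier, counted from the minimum at the reactant end of the path, by 1.1 kcal/mol. The balance of the whole step comes to a -6.7 kcal/mol reaction energy in electronic energy between the minima at the two ends of the path at B3LYP-D3(BJ)/def2-TZVP//B3LYP-D3(BJ)/def2-SVP in the gas phase.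

The geometry of the breaking bond is the next question. The optimised structures have C4-C2 measuring 1.60 Å at the reactant end of the path and C4-C2 measuring 2.14 Å at the transition state. On this distance, the forecast of 2.15 Å for C4-C2 is 0.01 Å longer than the calculated value and counts as a hit.

For the electronic side of the saddle point, by bond order is meant the Wiberg bond order in the IAO basis, by charge the IAO charge, at B3LYP-D3(BJ)/def2-SVP. The breaking bond shows a bond order of 0.38 for C4-C2 at the transition state, and C4-C2 stands at 58% of its change in bond order. The remaining ring bonds carry a bond order of 1.32 for C4-C9, a bond order of 1.17 for C7-C2 and a bond order of 1.38 for C9-C7. At the carbonyl end of the breaking bond stands C4 with a charge of 0.38 e at the reactant end of the path, then C4 with a charge of 0.42 e at the transition state. The other end has C2 with a charge of -0.20 e at the reactant end of the path, then C2 with a charge of -0.31 e at the transition state. The blind forecast that the transition state would be early does not hold: the transition state is central.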